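We change one thing, and we write it on the board before anything else: the group on the central carbon of the cation. On the left stands the isobutyl member, `CC(C)C[C+]([CH:9]=[CH2:8])[CH:6]=[CH2:5]>>CC(C)CC1=[CH:6][CH2:5][CH2:8][CH+:9]1`, and on the right the 3-furyl member, `c1cc([C+]([CH:9]=[CH2:8])[CH:6]=[CH2:5])co1>>c1cc(C2=[CH:6][CH2:5][CH2:8][CH+:9]2)co1`. In the isobutyl member a saturated branched chain hangs on that carbon. In the 3-furyl member a five-membered ring with one oxygen hangs there instead. The rest of the two drawings is shared.

Let us read the skeleton. Two vinyl arms leave the central carbon: C6 and C5 on one side, C9 and C8 on the other. C5 and C8 are the arm ends, and C8-C5 forms between them. The product carries a five-membered ring. Along the way C6-C5 drops to a single bond, and C8-C9 drops to a single bond. In the drawn product the positive charge stands on C9, and a new double bond joins the group-bearing ring carbon to C6.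

Where does our change sit relative to all this? The varied group stands on neither atom of C8-C5. It sits on the carbon bonded to C6 and C9, and those two atoms carry C5 and C8.

That leaves us some open questions. How high is the barrier with each group? Where along the path does each saddle point stand? What do the two arm ends carry there? And where does each step end?

Before any energy goes on the board, we agree that energies are given in electronic energy at ωB97M-V/def2-TZVP//B3LYP-D3(BJ)/def2-SVP in the gas phase and a barrier is counted from the reactant at its lowest located minimum, unless something else is named. For the barrier itself, from the 3-furyl member to the isobutyl member the barrier in electronic energy above the reactant at its lowest located minimum at ωB97M-V/def2-TZVP//B3LYP-D3(BJ)/def2-SVP in the gas phase goes down by 5.8 kcal/mol, from 14.3 kcal/mol to 8.5 kcal/mol.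

Now we go to the saddle points, and we need one convention for them. Charges are IAO charges and bond orders are Wiberg bond orders in the IAO basis, at B3LYP-D3(BJ)/def2-SVP. Where does each member stand on its path? The transition state of the isobutyl member is early, and the transition state of the 3-furyl member is central.

Next we look at the two arm ends that are joining, C8 and C5. What do they carry in each member? The two members are about the same in the charge on C8 and the charge on C5, all at the transition state.

Then we walk on to the far end of the path, where each member has its closed ring. In the calculation, the reaction energy in electronic energy between the reactant and the product, each at its lowest located minimum at ωB97M-V/def2-TZVP//B3LYP-D3(BJ)/def2-SVP in the gas phase for the isobutyl member, -20.2 kcal/mol, is lower than that for the 3-furyl member, -10.6 kcal/mol.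

One more pair of barriers goes on the board, to stand beside the pair we already have. The barrier in electronic energy above the reactant at its lowest located minimum at B3LYP-D3(BJ)/def2-SVP in the gas phase for the isobutyl member, 11.3 kcal/mol, is lower than that for the 3-furyl member, 16.1 kcal/mol.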